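`C[C:6](=[O:5])/[CH:9]=[C:7](/c1ccccc1Cl)[CH3:3]`

Start with the enone as drawn. C6 carries the carbonyl oxygen O5 and a methyl group. Its neighbour C9 bears one hydrogen and leads on to C7, which holds the chlorophenyl ring and the methyl carbon C3. One hydrogen on C3 is named H3. The whole change, written on one line, is `C[C:6](=[O:5])/[CH:9]=[C:7](/c1ccccc1Cl)[CH3:3]>>C/[C:6]([OH:5])=[CH:9]/[C:7](c1ccccc1Cl)=[CH2:3]`.

The step drawn here, read from left to right, is a [1,5] sigmatropic shift of hydrogen from a methyl group, cis to the carbonyl group, to the oxygen of an enone or enal, giving a dienol.

H3 moves from C3 to O5, so the H3-C3 bond breaks and the H3-O5 bond forms. Along the chain, C3-C7 rises to a double bond and C9-C6 rises to a double bond, while C7-C9 drops to a single bond and C6-O5 drops to a single bond.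

How hard should that be, judging from the drawing alone? The forecaster reasoned that the methyl group and the carbonyl group on the same side of the central alkene would let the hydrogen reach O5. It reasoned that breaking a strong methyl carbon-hydrogen bond with no outside help would be costly. The forecaster expected the chlorophenyl ring to give the moving hydrogen no real help. The methyl group on C6 was thought to be a spectator.

And where should the step end? The forecaster argued that the step would trade a carbonyl and a carbon-hydrogen bond for a carbon-carbon double bond and an oxygen-hydrogen bond. The forecaster thought the very strong carbonyl double bond would make that trade uphill. Conjugation in the new dienol was expected to pay back part of the cost.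

Now for the calculation. Here the level is ωB97M-V/def2-TZVP//B3LYP-D3(BJ)/def2-SVP in the gas phase, energies are told in electronic energy and a barrier is measured from the reactant at its lowest located minimum, save where something else is named. For this hydrogen shift it gives a barrier of 29.5 kcal/mol at ωB97M-V/def2-TZVP//B3LYP-D3(BJ)/def2-SVP in the gas phase, in electronic energy, above the reactant at its lowest located minimum. The blind forecast of 38.0 kcal/mol for the barrier in electronic energy above the reactant at its lowest located minimum at ωB97M-V/def2-TZVP//B3LYP-D3(BJ)/def2-SVP in the gas phase came out 8.5 kcal/mol too high.

The path itself starts from a minimum of its own, which offers a second place to begin the count. From that point the climb comes to a barrier of 29.4 kcal/mol at ωB97M-V/def2-TZVP//B3LYP-D3(BJ)/def2-SVP in the gas phase, in electronic energy, above the minimum at the reactant end of the path.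

Next, keep the structures and change the method. Level after level on the same structures (the saddle point and the minima on both sides, from B3LYP-D3(BJ)/def2-SVP), the barrier in electronic energy above the reactant at its lowest located minimum in the gas phase reads 26.4 kcal/mol at B3LYP-D3(BJ)/def2-SVP, 30.1 kcal/mol at B3LYP-D3(BJ)/6-31G(d), 24.8 kcal/mol at PBE0-D3(BJ)/def2-SVP, 28.8 kcal/mol at ωB97X-D/def2-SVP and 29.5 kcal/mol at ωB97M-V/def2-TZVP. The reference for the shifts is the method that built the structures. Going from B3LYP-D3(BJ)/def2-SVP to B3LYP-D3(BJ)/6-31G(d)//B3LYP-D3(BJ)/def2-SVP, in electronic energy in the gas phase, raises the barrier, counted from the reactant at its lowest located minimum, by 3.7 kcal/mol. Likewise, going from B3LYP-D3(BJ)/def2-SVP to PBE0-D3(BJ)/def2-SVP//B3LYP-D3(BJ)/def2-SVP, in electronic energy in the gas phase, lowers the barrier, counted from the reactant at its lowest located minimum, by 1.6 kcal/mol. In the same comparison, going from B3LYP-D3(BJ)/def2-SVP to ωB97X-D/def2-SVP//B3LYP-D3(BJ)/def2-SVP, in electronic energy in the gas phase, raises the barrier, counted from the reactant at its lowest located minimum, by 2.4 kcal/mol.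

That leaves the dienol itself. The path ends with an 8.3 kcal/mol reaction energy at ωB97M-V/def2-TZVP//B3LYP-D3(BJ)/def2-SVP in the gas phase, in electronic energy, between the minima at the two ends of the path. The dienol carries an 8.0 kcal/mol reaction energy at ωB97M-V/def2-TZVP//B3LYP-D3(BJ)/def2-SVP in the gas phase, in electronic energy, between the reactant and the product, each at its lowest located minimum. The path also shows a 9.6 kcal/mol reaction energy at B3LYP-D3(BJ)/def2-SVP in the gas phase, in electronic energy, between the minima at the two ends of the path. The blind forecast of 10.0 kcal/mol for the reaction energy in electronic energy between the reactant and the product, each at its lowest located minimum at ωB97M-V/def2-TZVP//B3LYP-D3(BJ)/def2-SVP in the gas phase came out 2.0 kcal/mol too high, which counts as a hit.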